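`C[C:5](N)=[CH2:8].C[CH2:3]/[N:2]=[CH:4]/N`

Question: how high is the barrier of the step in which H3 moves from C3 to C8 while C5 bonds to C4, and what does its transition state look like?

At first sight of the structures the forecaster reasoned that H3, C3, N2, C4, C5 and C8 would make up a six-membered cyclic array for a concerted ene-type group transfer. Here partner A is `C[CH2:3]/[N:2]=[CH:4]/N`, which bears N2, C3, C4 and H3, and partner B is `[CH2:8]=[C:5](C)N`, which bears C5 and C8. Partner A carries a methyl group on C3 and an amino group on C4. Partner B carries a methyl group and an amino group on C5, and C8 is its methylene end. As drawn, C8-H3 and C5-C4 are the new bonds and C3-H3 breaks. C3-N2 rises to a double bond, and C4-N2 and C5-C8 each drop to a single bond.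

The forecaster reasoned that the nitrogen on C5 would push electron density onto C8, so that C8 would readily accept the migrating hydrogen. It thought that C5 would turn iminium-like as C8 took up H3, and that a bond from C5 to the electrophilic carbon C4 would be a mismatch. It expected the amino group on C4 to ease that mismatch only slightly. The forecaster argued that the new bond would leave C5 as a fully substituted carbon. It expected a neutral ene process whose barrier the mismatch and the fully substituted carbon would raise. For the transition state the forecaster expected the hydrogen transfer to be well advanced, and it expected the C5-C4 bond to lag with its two carbons still long apart. It concluded that the transition state would sit in the middle of the path.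

Now to the calculation. The path runs in one stage, and its saddle point has a single imaginary frequency of 700i cm-1. H3 starts on C3 with a C3-H3 distance of 1.10 Å at the reactant end of the path, and the optimised structure has a C3-H3 distance of 1.56 Å at the transition state. On the receiving side the same structure has a C8-H3 distance of 1.24 Å. The forecast of 1.45 Å for C8-H3 is 0.21 Å longer than the calculated value. Next comes a C8-H3 distance of 1.10 Å at the product end of the path.

The carbon-carbon bond is the remaining length to ask about. The computed structure holds a C5-C4 distance of 2.51 Å at the transition state. The forecast of 2.20 Å for C5-C4 is 0.31 Å shorter than the calculated value. The path then reaches a C5-C4 distance of 1.58 Å at the product end of the path.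

Lengths alone leave open how far each bond has come, and bond orders answer that. By bond order is meant the Wiberg bond order in the IAO basis, by charge the IAO charge, at B3LYP-D3(BJ)/def2-SVP. The three forming and breaking bonds stand at a C3-H3 bond order of 0.29 at the transition state, a C8-H3 bond order of 0.63 and a C5-C4 bond order of 0.24. The remaining three show a C3-N2 bond order of 1.35, a C4-N2 bond order of 1.51 and a C5-C8 bond order of 1.26. C3-H3 has made 69% of its change in bond order, and C8-H3 has made 65% of its change in bond order. C5-C4 has made 26% of its change in bond order. On average the three forming and breaking bonds stand at 54% of their change in bond order. The blind forecast that the transition state would be central holds: this is a central transition state. Along the path C5-C4 lags behind C8-H3. In the motion across the saddle point, of the stretching of the three forming and breaking bonds in the imaginary mode, C3-H3 makes up 59%.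

Between the two molecules the flow of charge is the next question: partner B has given up 0.03 e of charge at the transition state, and partner A has taken up 0.03 e of charge at the transition state. For the frontier orbitals, the gap from the HOMO of partner A to the LUMO of partner B at B3LYP-D3(BJ)/def2-SVP, 7.1 eV, is larger than the gap from the HOMO of partner B to the LUMO of partner A at B3LYP-D3(BJ)/def2-SVP, 6.5 eV.

That leaves the energy. Unless something else is named, an energy here is an electronic energy at ωB97M-V/def2-TZVP on geometries from B3LYP-D3(BJ)/def2-SVP in the gas phase, and a barrier is counted from the complex of the two partners. The step as a whole comes to a reaction energy of -5.0 kcal/mol in electronic energy between the minima at the two ends of the path at ωB97M-V/def2-TZVP//B3LYP-D3(BJ)/def2-SVP in the gas phase. What the climb costs can be split between the two molecules. The electronic distortion energy of partner A at B3LYP-D3(BJ)/def2-SVP in the gas phase, 50.2 kcal/mol, is larger than that of partner B, 15.3 kcal/mol. The 50.2 kcal/mol of electronic energy to distort partner A, the 15.3 kcal/mol of electronic energy to distort partner B and the electronic interaction energy of -32.2 kcal/mol between them add up to the barrier of 33.3 kcal/mol in electronic energy above the separated molecules at B3LYP-D3(BJ)/def2-SVP in the gas phase. The height that the question asks for is a barrier of 50.1 kcal/mol in electronic energy above the complex of the two partners at ωB97M-V/def2-TZVP//B3LYP-D3(BJ)/def2-SVP in the gas phase. The blind forecast of 33.0 kcal/mol for the barrier in electronic energy above the complex of the two partners at ωB97M-V/def2-TZVP//B3LYP-D3(BJ)/def2-SVP in the gas phase lies 17.1 kcal/mol under the calculated value.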